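In `C[N+:9](C)([O-:6])[CH2:1][CH2:4]C1CC1>>C[N:9](C)[OH:6].C1CC1[CH:4]=[CH2:1]`, N9 bears two methyl groups, the oxygen O6 and the methylene carbon C1, and the neighbouring carbon C4 bears a cyclopropyl group, the hydrogen H4 and a second hydrogen. As drawn, from left to right, this step is a Cope elimination. The reactant `C[N+:9](C)([O-:6])[CH2:1][CH2:4]C1CC1` is an amine oxide, with a formal positive charge on N9 and a formal negative charge on O6. H4 passes from C4 to O6: the H4-C4 bond breaks and the H4-O6 bond forms. The C1-N9 bond breaks, and C4-C1 rises to a double bond. One product is the hydroxylamine `C[N:9](C)[OH:6]`, a neutral molecule with a hydroxyl group on N9. The other is vinylcyclopropane `[CH2:1]=[CH:4]C1CC1`, with C1 as the terminal methylene carbon of the alkene and C4 attached to the ring. The barriers told here are electronic energies, all at B3LYP-D3(BJ)/def2-SVP; the structures are the gas-phase ones throughout, and a solvent model is laid on them in single-point calculations; each barrier stands above the reactant at its lowest located minimum. For this step a barrier of 25.5 kcal/mol in a conductor-like polarizable continuum model of acetonitrile stands beside one of 24.0 kcal/mol in the SMD (solvation model based on density) continuum model of acetonitrile; the shift with the change of model is -1.5 kcal/mol. With 64 steps of this class counted, the median shift of the barrier is -1.2 kcal/mol; eight of ten lie between -1.6 kcal/mol and -0.8 kcal/mol; this step belongs to those counted and lies within that span. As for a further step of this class, take 1.2 kcal/mol off the value in the conductor-like model of acetonitrile, and the result estimates that step's barrier in the SMD model of acetonitrile, in most cases within 0.4 kcal/mol, the farthest that the span runs from its median; such a margin leaves each model's own error aside. For the step at hand, 25.5 kcal/mol less 1.2 kcal/mol gives 24.3 kcal/mol; the barrier computed in the SMD model of acetonitrile is 24.0 kcal/mol; the gap, 0.3 kcal/mol, lies inside the margin; the barrier in the conductor-like model of acetonitrile, left as it is, lies 1.5 kcal/mol from the value computed in the SMD model of acetonitrile.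

How often such an estimate holds was counted on some computed cases of the class; for further cases it may hold less often.

On the same geometries the more reliable ωB97M-V/def2-TZVP puts this step's gas-phase barrier 9.1 kcal/mol higher than B3LYP-D3(BJ)/def2-SVP does.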